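Start with the ring of five atoms in which the bonds change, and read it off the drawing: `CC(=O)/[CH:5]=[S+:1]/[O-:7].C[C:4]#[C:2]Br>>CC(=O)[C@H:5]1[S:1][O:7][C:2](Br)=[C:4]1C`. On the left, C5 is double-bonded to S1, and S1 is joined to O7. S1 carries the formal plus charge and O7 the formal minus charge, while the carbonyl group sits on C5. In the second molecule, C4 and C2 are the two ends of the triple bond, with the methyl group on C4 and the bromine on C2. Two bonds form, C5-C4 and O7-C2, while C5-S1 drops to a single bond and C4-C2 drops to a double bond. The step drawn here, read from left to right, is a 1,3-dipolar cycloaddition of a sulfine (a thiocarbonyl oxide) to an alkyne. This sulfine has two forms, and this step starts from the one with the larger group on carbon across from the oxygen; its barrier and reaction energy count from that form alone.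

Now, how high is the barrier? And which number do you mean when you say "the barrier", given that one saddle point can be quoted in several ways? Let us fix our ground: unless something else is named, an energy here is an electronic energy at ωB97M-V/def2-TZVP on geometries from B3LYP-D3(BJ)/def2-SVP in the gas phase and a barrier is counted from the separated molecules. On that ground, the calculation gives a barrier of 23.5 kcal/mol at ωB97M-V/def2-TZVP//B3LYP-D3(BJ)/def2-SVP in the gas phase, in electronic energy, above the separated molecules.

What comes next on the ladder of energies? Zero-point energy, and with it you have a barrier of 24.5 kcal/mol at ωB97M-V/def2-TZVP//B3LYP-D3(BJ)/def2-SVP in the gas phase, in electronic energy with zero-point energy, above the separated molecules. The enthalpy of activation is the heat content of the transition state minus that of the starting molecules, with the energy of their vibrations and other motions included. For this step, that quantity comes to a barrier of 24.0 kcal/mol at ωB97M-V/def2-TZVP//B3LYP-D3(BJ)/def2-SVP in the gas phase, in enthalpy, above the separated molecules. Step on to free energy and you find a barrier of 36.3 kcal/mol at ωB97M-V/def2-TZVP//B3LYP-D3(BJ)/def2-SVP in the gas phase, in free energy (harmonic, 1 atm), above the separated molecules. And the low modes? Their treatment brings a barrier of 37.0 kcal/mol at ωB97M-V/def2-TZVP//B3LYP-D3(BJ)/def2-SVP in the gas phase, in free energy (low modes after Grimme, 1 atm), above the separated molecules. Go back to the harmonic treatment, change the standard state, and you reach a barrier of 34.4 kcal/mol at ωB97M-V/def2-TZVP//B3LYP-D3(BJ)/def2-SVP in the gas phase, in free energy (harmonic, 1 M), above the separated molecules.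

Where does the count begin? So far, every barrier has started from the separated molecules. The two partners also form a complex, which is a minimum of its own. Start the count there and you have a barrier of 29.6 kcal/mol at ωB97M-V/def2-TZVP//B3LYP-D3(BJ)/def2-SVP in the gas phase, in electronic energy, above the complex of the two partners. Its free-energy counterpart is a barrier of 32.6 kcal/mol at ωB97M-V/def2-TZVP//B3LYP-D3(BJ)/def2-SVP in the gas phase, in free energy (harmonic, 1 M), above the complex of the two partners.

And where does the step lead? The path ends in a -50.0 kcal/mol reaction energy at ωB97M-V/def2-TZVP//B3LYP-D3(BJ)/def2-SVP in the gas phase, in electronic energy, between the minima at the two ends of the path. Beside it stands a -57.5 kcal/mol reaction energy at B3LYP-D3(BJ)/def2-SVP in the gas phase, in electronic energy, between the minima at the two ends of the path.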